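Question: for the step `C/[N:8]=[N:9]/[NH:6][CH:4](C)O>>[H]/[N:6]=[N:9]/[N:8](C)[CH:4](C)O`, how high is the barrier at each of the levels applied to it, and how does each compare with the level at which the geometries were found?

Answer. The bond C4-N8 forms and the bond C4-N6 breaks. In the reactant `C/[N:8]=[N:9]/[NH:6][CH:4](C)O` the carbon C4, which carries a methyl group and a hydroxyl group, is attached to N6, the nitrogen at one end of the chain N6, N9, N8. In the product `[H]/[N:6]=[N:9]/[N:8](C)[CH:4](C)O` the same carbon is attached to N8, the nitrogen at the other end of the chain, which keeps its methyl group. The hydrogen on N6 stays where it is. The double bond is drawn between N8 and N9 in the reactant and between N6 and N9 in the product: N6-N9 rises to a double bond, and N9-N8 drops to a single bond. The carbon group thus migrates from one terminal nitrogen to the other across the central N9. At the saddle point the reacting atoms C4, N6, N9 and N8 form a ring of four atoms.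

The saddle point and the minima on both sides of it were optimised at B3LYP-D3(BJ)/def2-SVP in the gas phase; every other level is a single point on those geometries. What does the climb to this four-membered arrangement cost, and what does each level say about it? One convention comes ahead of the energies: barriers are counted from the minimum at the reactant end of the path; unless something else is named they are given in electronic energy, in the gas phase, at B3LYP-D3(BJ)/def2-SVP.

For the barrier itself, on the geometries optimised at B3LYP-D3(BJ)/def2-SVP, the saddle point's and those of the minima on both sides, the barrier in electronic energy above the minimum at the reactant end of the path in the gas phase comes to 61.4 kcal/mol at B3LYP-D3(BJ)/def2-SVP, 61.9 kcal/mol at B3LYP/def2-SVP, 69.4 kcal/mol at M06-2X/def2-TZVP and 67.3 kcal/mol at ωB97M-V/def2-TZVP.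

Is the product end of the path above or below the reactant end? The geometry's own level yields a reaction energy of 10.2 kcal/mol in electronic energy between the minima at the two ends of the path at B3LYP-D3(BJ)/def2-SVP in the gas phase. The variant lacking the dispersion term has a reaction energy of 11.2 kcal/mol in electronic energy between the minima at the two ends of the path at B3LYP/def2-SVP//B3LYP-D3(BJ)/def2-SVP in the gas phase. Next comes a reaction energy of 10.0 kcal/mol in electronic energy between the minima at the two ends of the path at M06-2X/def2-TZVP//B3LYP-D3(BJ)/def2-SVP in the gas phase. The fourth value is a reaction energy of 10.0 kcal/mol in electronic energy between the minima at the two ends of the path at ωB97M-V/def2-TZVP//B3LYP-D3(BJ)/def2-SVP in the gas phase.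

Now the shifts of the barrier against the geometry's own level, in the same order. To begin, going from B3LYP-D3(BJ)/def2-SVP to B3LYP/def2-SVP//B3LYP-D3(BJ)/def2-SVP, in electronic energy in the gas phase, moves the barrier, counted from the minimum at the reactant end of the path, by 0.5 kcal/mol, which counts as about the same. Then, going from B3LYP-D3(BJ)/def2-SVP to M06-2X/def2-TZVP//B3LYP-D3(BJ)/def2-SVP, in electronic energy in the gas phase, raises the barrier, counted from the minimum at the reactant end of the path, by 7.9 kcal/mol. Finally, going from B3LYP-D3(BJ)/def2-SVP to ωB97M-V/def2-TZVP//B3LYP-D3(BJ)/def2-SVP, in electronic energy in the gas phase, raises the barrier, counted from the minimum at the reactant end of the path, by 5.9 kcal/mol.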